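Note to self, groups first, read off `CCC(=O)[C:3]1=[C:5](C(=O)OC)[C@@H:8]2O[C@H:9]1[CH:6]=[CH:4]2>>CCC(=O)[c:3]1[c:5](C(=O)OC)[cH:8]o[cH:9]1.[CH:4]#[CH:6]`: C3 bears a propanoyl group through its ketone carbon, and C5 bears a methyl ester through its carbonyl carbon. As drawn, from left to right, this step is a retro-Diels-Alder loss of an alkyne from a 7-oxanorbornadiene to a furan. C3 and C5 are joined by a double bond, and each has one other ring neighbour: C3 is bonded to C9, C5 to C8. C8 and C9 are the bridgeheads. Each bears one hydrogen, and the two are linked three ways: through the bridging oxygen, through C5 and C3, and through C4 and C6. The link through C4 and C6 is an unsubstituted double bond, C6-C4, with one hydrogen on each carbon, C4 bonded to C8 and C6 bonded to C9. The drawn reactant has a six-membered carbocycle made of C3, C5, C8, C4, C6 and C9, plus two five-membered rings that share the oxygen.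

Reading left to right, two bonds break: C8-C4 and C9-C6. These are the two single bonds that tie the C6-C4 unit to the bridgeheads. C4 and C6 leave as ethyne, each with its hydrogen, and C6-C4 rises to a triple bond. What remains is a furan, built on the five-membered ring of the oxygen, C8, C5, C3 and C9. In it C8-C5 rises to a double bond, C3-C9 rises to a double bond, and C5-C3 drops to a single bond. C8 and C9 now each bear a hydrogen and the ring oxygen, while C3 keeps the propanoyl group and C5 the ester.

The geometries come from B3LYP-D3(BJ)/def2-SVP; the barriers, electronic energies in the gas phase, count from the reactant at its lowest located minimum. The barrier of this step: 37.8 kcal/mol at M06-2X/def2-TZVP; 41.6 kcal/mol at ωB97M-V/def2-TZVP; the move, +3.8 kcal/mol. That move has a median of +3.8 kcal/mol in its class (153 steps computed alike) and runs from +3.4 kcal/mol to +4.3 kcal/mol in eight of ten: this step lies inside that span. A next step of this class computed alike: its barrier at M06-2X/def2-TZVP plus the class's median, give or take 0.5 kcal/mol, is what to expect at ωB97M-V/def2-TZVP: it held in eight of ten or more of these steps. For this step the sum is 41.6 kcal/mol and the barrier at ωB97M-V/def2-TZVP 41.6 kcal/mol: 0.0 kcal/mol apart, within the allowance.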